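`C=[C:8]1[O:3][C:1](=O)[C@:7]1(C)c1cccnc1`

Which bonds change when this lactone comes apart into two ketenes?

The bonds to be broken are C7-C8 and C1-O3 in `C=[C:8]1[O:3][C:1](=O)[C@:7]1(C)c1cccnc1>>C=[C:8]=[O:3].C[C:7](c1cccnc1)=[C:1]=O`.

The step drawn here, read from left to right, is a [2+2] cycloreversion of a 4-alkylidene beta-lactone to two ketenes.

The reactant is a lactone whose ring holds four atoms: C1, O3, C8 and C7, in that sequence round the ring. C1 is the carbonyl carbon of the lactone and carries the oxygen outside the ring. O3 is the ring oxygen, bound to C1 and C8. C8 carries a methylene end through a double bond outside the ring. C7 is a stereocentre, bearing a methyl group and a pyridine ring attached through the ring carbon one removed from the ring nitrogen.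

One product is the ketene `C=[C:8]=[O:3]`: O3-C8 rises to a double bond, and C8 is the central carbon between the methylene end and O3. The other is the ketene `C[C:7](=[C:1]=O)c1cccnc1`: C7-C1 rises to a double bond, and C1 is the central carbon between C7 and its oxygen. In this second ketene, C7 is no longer a stereocentre.

Barriers are told in electronic energy, at B3LYP-D3(BJ)/def2-SVP; a solvent model enters by single points alone, on the geometries optimised in the gas phase; barriers are heights above the reactant at its lowest located minimum. The barrier of this step is 47.6 kcal/mol in the gas phase, 46.0 kcal/mol in a conductor-like polarizable continuum model of toluene: a change of -1.6 kcal/mol. Among the steps counted for the class, 55 in all, the shifts centre on a median of -2.5 kcal/mol, with eight of ten inside -3.6 kcal/mol to -1.5 kcal/mol; this step is one of the counted; it lies within that span. With a further step of the class in view, take 2.5 kcal/mol off its barrier in the gas phase to estimate the one in the conductor-like model of toluene, plus or minus 1.1 kcal/mol, the farthest that the span runs from its median; the margin speaks of the shift alone and leaves open whether the continuum model is right. This step's barrier by the rule is 47.6 kcal/mol less 2.5 kcal/mol, which is 45.1 kcal/mol; the calculation in the conductor-like model of toluene gives 46.0 kcal/mol, so that 0.9 kcal/mol lies between the two, inside the margin; without the 2.5 kcal/mol of the rule the gap is 1.6 kcal/mol.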